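How high is the barrier of this step, and which bonds change in it? Let us begin with the drawing, where the groups on the reacting atoms can be read directly: `O=[C:4]([CH:8]=[N+:1]=[N-:2])[CH2:6]c1ccco1>>[N:2]#[N:1].O=[C:4]=[CH:8][CH2:6]c1ccco1`. As drawn, from left to right, this step is a Wolff rearrangement. On the left stands a diazo ketone. C4 is its carbonyl carbon, with the oxygen on it and two carbon neighbours, C6 and C8. C8 bears one hydrogen and the diazo group, whose N1 is bonded to C8 and carries the formal positive charge, while the end atom N2 carries the formal negative charge. C6 is a methylene carbon, bonded to C4 and to a furan ring, at the ring carbon next to the ring oxygen. On the right stand two molecules. C8-N1 breaks, and N1 and N2 leave as dinitrogen, joined by a triple bond. C6-C4 breaks and C6-C8 forms: the methylene carbon with its furan ring has passed from C4 to C8. C4-C8 rises to a double bond, and the new molecule is a ketene, with C4 bearing the oxygen and C8, and C8 bearing one hydrogen and C6. On geometries from B3LYP-D3(BJ)/def2-SVP throughout: electronic energies in the gas phase, with barriers from the reactant at its lowest located minimum. 43.9 kcal/mol at B3LYP-D3(BJ)/def2-SVP, 38.7 kcal/mol at B3LYP-D3(BJ)/def2-TZVP: this step's barrier moves by -5.2 kcal/mol between the two. The 107 steps of its class computed alike show -5.7 kcal/mol in the median for that change, eight of ten between -6.2 kcal/mol and -4.9 kcal/mol: this step lies inside that span. For a next step computed alike expect the barrier at B3LYP-D3(BJ)/def2-TZVP within 0.8 kcal/mol of its barrier at B3LYP-D3(BJ)/def2-SVP plus the class's median: in the class itself that held for eight of ten or more of the steps. If nothing is added, this step's barrier at B3LYP-D3(BJ)/def2-SVP is 5.2 kcal/mol off the one at B3LYP-D3(BJ)/def2-TZVP; the class's median added gives a sum of 38.2 kcal/mol, 0.5 kcal/mol away: within the allowance. This step is one of the 107 steps counted.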